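Two bonds have to form in `O=[C:2]=[C:9](Cl)Cl.CC(=O)OCC[C:5]#[CH:3]>>CC(=O)OCC[C:5]1=[CH:3][C:9](Cl)(Cl)[C:2]1=O`: C9-C3 and C2-C5. Nothing is drawn as breaking outright. C9-C2 drops to a single bond, and C5-C3, drawn triple on the left, is drawn double on the right. C2 carries the oxygen throughout, C9 carries both chlorine atoms, C3 carries the hydrogen, and C5 carries a two-carbon chain that ends in the ester group. The drawing thus joins the chlorine-bearing carbon to the hydrogen-bearing end of the triple bond, and the carbonyl carbon to the end with the chain. The product holds a four-membered carbon ring with a ketone and a ring double bond, and the ester group stands outside that ring. The step drawn here, read from left to right, is a [2+2] cycloaddition of a ketene with an alkyne to a cyclobutenone.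

Two questions are open at this point. How high does the saddle point between these structures stand? And how far does the number for one and the same saddle point move when the method of evaluating its energy is changed, or when a surrounding solvent is modelled?

The level is ωB97M-V/def2-TZVP//B3LYP-D3(BJ)/def2-SVP in the gas phase, the energies are given in electronic energy and a barrier is counted from the separated molecules, unless something else is named. For the saddle point of this step, the calculation gives a 16.7 kcal/mol barrier in electronic energy above the separated molecules at ωB97M-V/def2-TZVP//B3LYP-D3(BJ)/def2-SVP in the gas phase.

That number belongs to one choice of method. The structures can stay as they are while the energy evaluated on them is replaced. On the geometries optimised at B3LYP-D3(BJ)/def2-SVP, the saddle point's and those of the minima on both sides, the barrier in electronic energy above the separated molecules in the gas phase comes to 8.4 kcal/mol at B3LYP-D3(BJ)/def2-SVP, 17.2 kcal/mol at M06-2X/def2-TZVP, 10.3 kcal/mol at PBE0-D3(BJ)/def2-TZVP and 16.7 kcal/mol at ωB97M-V/def2-TZVP. Each of these figures describes the same saddle point.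

The natural reference for a comparison is the method that produced the structures. Against that reference, going from B3LYP-D3(BJ)/def2-SVP to M06-2X/def2-TZVP//B3LYP-D3(BJ)/def2-SVP, in electronic energy in the gas phase, raises the barrier, counted from the separated molecules, by 8.8 kcal/mol. In the same comparison, going from B3LYP-D3(BJ)/def2-SVP to PBE0-D3(BJ)/def2-TZVP//B3LYP-D3(BJ)/def2-SVP, in electronic energy in the gas phase, raises the barrier, counted from the separated molecules, by 1.9 kcal/mol.

A solvent around the molecules is the last thing varied. At B3LYP-D3(BJ)/def2-SVP, in electronic energy, a conductor-like polarizable continuum model of acetonitrile in place of the gas phase lowers the barrier, counted from the separated molecules, by 2.5 kcal/mol. At B3LYP-D3(BJ)/def2-SVP, in electronic energy, the SMD (solvation model based on density) continuum model of acetonitrile in place of the gas phase lowers the barrier, counted from the separated molecules, by 3.0 kcal/mol. For the other solvent, at B3LYP-D3(BJ)/def2-SVP, in electronic energy, a conductor-like polarizable continuum model of toluene in place of the gas phase lowers the barrier, counted from the separated molecules, by 1.2 kcal/mol.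

Where does the step lead? The step shows a reaction energy that comes to -51.3 kcal/mol in electronic energy between the minima at the two ends of the path at B3LYP-D3(BJ)/def2-SVP in the gas phase. The path has a reaction energy that comes to -51.2 kcal/mol in electronic energy between the minima at the two ends of the path at ωB97M-V/def2-TZVP//B3LYP-D3(BJ)/def2-SVP in the gas phase.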